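In `C[C:2]#[N+:3][N-:5]/[CH:7]=[N:9]/c1ccccc1>>C[c:2]1[n:3][n:5][cH:7][n:9]1-c1ccccc1` one bond has to be made, C2-N9, and none has to be broken. As drawn, from left to right, this step is a ring closure of an N-imidoyl nitrile imine to a 4H-1,2,4-triazole. C2-N9 is the bond to follow along the path from the open chain to the ring; by bond order is meant the Wiberg bond order in the IAO basis, by charge the IAO charge. The reactant `C[C:2]#[N+:3][N-:5]/[CH:7]=[N:9]/c1ccccc1` is an open chain that runs from C2 through N3, N5 and C7 to N9. C2 carries the methyl group, C7 carries a hydrogen and N9 carries the phenyl group. A formal positive charge stands on N3 and a formal negative charge on N5, while the product `C[c:2]1[n:3][n:5][cH:7][n:9]1-c1ccccc1` is drawn with no formal charge. The ring of the drawn product has five members, three of them nitrogen atoms, with the phenyl group on a ring nitrogen. As drawn, C2-N3 is a triple bond in the reactant, N5-C7 a single bond and C7-N9 a double bond. In the product each of these bonds lies inside the ring. C2 and N9 stand at the two ends of that chain, so closing C2-N9 joins the ends into the ring. Three matters stay open: the place of the transition state, the height of the barrier and the progress of C2-N9.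

Turning from the structures to the energies, the level is B3LYP-D3(BJ)/def2-SVP in the gas phase and the energies are given in electronic energy, unless something else is named; a barrier is counted from the minimum at the reactant end of the path. Where does the transition state lie? The transition state lies at 14% of the stretch of the path in which the bonds change. How far has the bond change come at that saddle point? Judged by how far the bond change has come at the transition state, 11% (under 40% early, over 60% late), the transition state is early; the per cent of the stretch says where it lies on the way, which is another measure. How high is the barrier that the reactant has to cross? The climb comes out as a barrier in electronic energy above the minimum at the reactant end of the path at B3LYP-D3(BJ)/def2-SVP in the gas phase that comes to 6.0 kcal/mol. Right beside it stands a barrier in electronic energy above the minimum at the reactant end of the path at ωB97M-V/def2-TZVP//B3LYP-D3(BJ)/def2-SVP in the gas phase that comes to 4.5 kcal/mol. At the saddle point itself the atoms to look at are C2 and N9: 14% into the stretch of the path in which the bonds change, the electronic energy at B3LYP-D3(BJ)/def2-SVP in the gas phase stands at 6.0 kcal/mol above the minimum at the reactant end of the path; C2-N9 is 2.46 Å long (bond order 0.18). Along the path the bonds change in one stage. Where does C2-N9 reach the middle of its change? C2-N9 reaches half of its change at 55% of the stretch of the path in which the bonds change. The pair C2 and N9 stays in view at the next point of the path: 74% into the stretch of the path in which the bonds change, the electronic energy at B3LYP-D3(BJ)/def2-SVP in the gas phase stands at 14.4 kcal/mol below the minimum at the reactant end of the path; C2-N9 is 1.74 Å long (bond order 0.86). The point at 74% of that stretch is not the path's end: its energy stands 35.1 kcal/mol above the minimum at the product end of the path. For the whole step the calculation gives a reaction energy of -49.5 kcal/mol in electronic energy between the minima at the two ends of the path at B3LYP-D3(BJ)/def2-SVP in the gas phase. This step's reaction energy is better taken from ωB97M-V/def2-TZVP, which on the same geometries gives -57.3 kcal/mol.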